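`C=CC[N+:2](=[CH2:6])[O-:1].CC(=O)O[CH:8]=[CH2:3]`

I start with the ring. At the saddle point the reacting atoms close a ring of five: O1, N2, C6, C8, C3. The shape is exo.

Who brings what? The first molecule is `C=CC[N+:2](=[CH2:6])[O-:1]`. It carries O1, N2 and C6 in a row, with a formal minus on O1 and a formal plus on N2. An allyl group hangs on N2 and takes no part. The second molecule is `CC(=O)O[CH:8]=[CH2:3]`. It brings C8 and C3, and the acetoxy group stands on C8.

Now the bonds. C6-C8 forms. O1-C3 forms. C6-N2 drops to a single bond. C8-C3 drops to a single bond. That gives `C=CC[N:2]1[CH2:6][C@@H:8](OC(C)=O)[CH2:3][O:1]1`, where the acetoxy carbon C8 is joined to C6 and the methylene C3 is joined to O1. The formal charges are gone in the product as drawn.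

I note how the numbers were made. The saddle point and the minima on both sides were optimised at B3LYP-D3(BJ)/def2-SVP in the gas phase. Every other level is a single point on those structures.

What do I want to know? How high is the barrier at the geometry's own level? What do the other two levels give for the same saddle point? How do the reaction energies come out?

One convention before any energy: barriers are counted from the separated molecules; unless something else is named they are given in electronic energy, in the gas phase, at B3LYP-D3(BJ)/def2-SVP.

The barriers come now, in a single pass over the three levels: the barrier in electronic energy above the separated molecules in the gas phase, always with the saddle point and the minima on both sides as optimised at B3LYP-D3(BJ)/def2-SVP, comes to 8.4 kcal/mol at B3LYP-D3(BJ)/def2-SVP, 15.7 kcal/mol at B3LYP/def2-SVP and 7.0 kcal/mol at PBE0-D3(BJ)/def2-SVP.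

Next, the reaction energies. At the geometry's own level the calculation finds a reaction energy of -31.7 kcal/mol in electronic energy between the separate, relaxed molecules of the two sides at B3LYP-D3(BJ)/def2-SVP in the gas phase. With the second level I get a reaction energy of -24.8 kcal/mol in electronic energy between the separate, relaxed molecules of the two sides at B3LYP/def2-SVP//B3LYP-D3(BJ)/def2-SVP in the gas phase. The third level yields a reaction energy of -38.9 kcal/mol in electronic energy between the separate, relaxed molecules of the two sides at PBE0-D3(BJ)/def2-SVP//B3LYP-D3(BJ)/def2-SVP in the gas phase.

Now the shifts against the geometry's own level, in the same order. Going from B3LYP-D3(BJ)/def2-SVP to B3LYP/def2-SVP//B3LYP-D3(BJ)/def2-SVP, in electronic energy in the gas phase, raises the barrier, counted from the separated molecules, by 7.2 kcal/mol. Going from B3LYP-D3(BJ)/def2-SVP to PBE0-D3(BJ)/def2-SVP//B3LYP-D3(BJ)/def2-SVP, in electronic energy in the gas phase, lowers the barrier, counted from the separated molecules, by 1.4 kcal/mol.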